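Notes for future me on this one, worked from the structures up. Start at the reactant end of the path, before any bond has started to change, with the reaction as drawn: `C/[N:8]=[N+:9](\C)[N-:6]C(=O)C(F)(F)F.[CH2:1]=[CH2:4]>>C[N:8]1[N:9](C)[N:6](C(=O)C(F)(F)F)[CH2:4][CH2:1]1`. As drawn, from left to right, this step is a 1,3-dipolar cycloaddition of an azimine to an alkene.

The azimine is `C/[N:8]=[N+:9](\C)[N-:6]C(=O)C(F)(F)F`, and the thing to read off it is a chain of three nitrogens. N8 carries a methyl group and is double-bonded to N9. N9, the middle nitrogen, carries a methyl group of its own and the formal positive charge, and it is single-bonded to N6. N6 carries the formal negative charge and a trifluoroacetyl group, attached through the carbonyl carbon. Beyond that carbonyl carbon sits the trifluoromethyl group. So the two ends of the chain are dressed differently: a methyl group on N8, an acyl group on N6.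

The alkene is `[CH2:1]=[CH2:4]`. C1 and C4 are two methylene ends joined by a double bond, each bearing two hydrogens and nothing else.

Now which atoms meet? The product is `C[N:8]1[CH2:1][CH2:4][N:6](C(=O)C(F)(F)F)[N:9]1C`, and reading its labels gives N8 bonded to C1 and N6 bonded to C4. Two bonds form, N8-C1 and N6-C4, and each joins an end of the nitrogen chain to an end of the alkene. As drawn, no bond breaks outright: every atom of both partners stays in the product. N8-N9 drops to a single bond, and C1-C4 drops to a single bond. The formal charges on N9 and N6 are gone from the drawing of the product.

The product has a saturated five-membered ring, running N8, N9, N6, C4, C1 and back to N8. The substituents stay where they started: methyl groups on N8 and N9, the trifluoroacetyl group on N6, and C1 and C4 now two neighbouring methylene groups of the ring.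

Between the two ends lies the saddle point, where the reacting atoms form a ring of five atoms: N8, N9, N6, C4 and C1. How far along the path does it lie, and where does that put this step among its class?

Energies are electronic, at B3LYP-D3(BJ)/def2-SVP in the gas phase, counted from the complex of the two partners; how far a bond has come means the share made of its change in Wiberg bond order between the path's two ends. 10.0 kcal/mol is the barrier, -37.8 kcal/mol the reaction energy. At the saddle point N8-C1 measures 2.13 Å (bond order 0.38) and N6-C4 measures 2.17 Å (bond order 0.33). 36%: so far, on the mean, the two forming bonds have come at the saddle point; over 227 steps of the class, computed alike, the median is 38%, and the middle eight tenths run from 33% to 41%: this step lies inside that span. Up to a reaction energy of -29.2 kcal/mol, their median, these steps make up the more downhill half, with saddle points at a median of 37%; the other half at 39%: in this class the bonds have come less far at the saddle points of the more downhill steps; this step is of the more downhill half. Three classes computed alike, in the order of their median reaction energies, each with that median and with the median of how far the bonds have come at its saddle points: a 1,3-dipolar cycloaddition of a nitrile oxide to a thiocarbonyl group, 72 steps: -35.0 kcal/mol, 23%; this step's class, 227 steps: -29.2 kcal/mol, 38%; a ring opening of an aziridine to an azomethine ylide, 51 steps: -1.2 kcal/mol, 58%. Within 5 points of the median of this step's class: there lie eight of ten or more of its steps, and so much a next step of the class has to allow for; less far the more downhill that next step is. At the more reliable ωB97M-V/def2-TZVP the median reaction energy for the 1,3-dipolar cycloaddition of a nitrile oxide to a thiocarbonyl group would be about -45 kcal/mol in place of -35.0 kcal/mol. At ωB97M-V/def2-TZVP the median reaction energy for the ring opening of an aziridine to an azomethine ylide would be about +7 kcal/mol in place of -1.2 kcal/mol, so over half of the steps counted for it are uphill, not downhill.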